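In `C[O:3][CH2:6][C@H:1](C#N)[CH3:7]>>C[O:3][CH3:7].N#C[CH:1]=[CH2:6]`, the reacting carbon C1 bears a hydrogen, a cyano group and the methyl carbon C7, and its neighbour C6 is a methylene carbon bearing the methoxy oxygen O3. Sorted by what happens to the bonds, this step stands with steps that start from one molecule, from two public data sets, recomputed at one level, in which likewise a carbon-oxygen bond forms, a carbon-carbon bond breaks, a carbon-oxygen bond breaks and a carbon-carbon single bond becomes a double bond. The class takes in which changing bonds share an atom and leaves out all else in a structure; in size the members go up to 10 non-hydrogen atoms. The reactant is a nitrile with an ether linkage: O3 joins the methylene carbon C6 to a methyl group outside the labelled atoms. C1 carries four different substituents and is a stereocentre as drawn. In the drawing, O3 and C7 have no bond between them; they are linked through C6 and C1. The step must join those two atoms and sever the chain at two places. C1-C7 breaks, which parts the methyl carbon from the stereocentre. O3-C6 breaks, which parts the methoxy oxygen from the methylene carbon. O3-C7 forms in the same step, and C6-C1 rises to a double bond. At the saddle point the reacting atoms O3, C6, C1 and C7 form a ring of four atoms. The one molecule comes apart into two. The new carbon-oxygen bond stands in dimethyl ether, where O3 now bears two methyl groups. The new double bond stands in acrylonitrile, where C1 bears a hydrogen and the cyano group and C6 is a terminal methylene; the stereocentre at C1 is gone. The two barriers are taken from the minimum at the reactant end of the path; one level serves throughout, B3LYP-D3(BJ)/def2-SVP, for geometries and harmonic frequencies too; free energies are for an ideal gas at 1 atm, 298.15 K; in this class one molecule passes through the saddle point. Three terms lead from the electronic barrier to the free energy of activation: zero-point energy, thermal enthalpy, and minus the temperature times the entropy, each as a change. The electronic barrier of this step, 90.7 kcal/mol, becomes 87.0 kcal/mol in free energy: the correction amounts to -3.7 kcal/mol. Taken alone the entropy term amounts to -0.5 kcal/mol; with one molecule, translation is kept and rotation nearly so, and what changes is vibration. In the 325 steps counted for this class the median correction is -2.8 kcal/mol, four in five from -4.6 kcal/mol to -1.5 kcal/mol; this step's correction lies inside that range. A margin of 1.8 kcal/mol around the electronic barrier less 2.8 kcal/mol took in at least four in five of these steps: keep it for a further step. For this step the median correction gives 87.9 kcal/mol, the computed barrier 87.0 kcal/mol: a gap of 0.9 kcal/mol, inside the margin.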